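What could a forecaster see here? It could see the drawn structures, the bonds that change, the level and the medium, and it could see no number of the calculation. Everything it said had to come from the drawing. The step as drawn is `C[c:1]1[n:5][n:8][cH:9][n:10][n:6]1.C[Si](C)(C)C[C:7]#[CH:3]>>C[Si](C)(C)C[C:7]1=[CH:3][C@@:1]2(C)[N:5]=[N:8][C@@H:9]1[N:10]=[N:6]2`.

As drawn, from left to right, this step is a Diels-Alder reaction of an azine with an alkyne.

Partner A is `C[c:1]1[n:5][n:8][cH:9][n:10][n:6]1`, which bears C1, N5, N6, N8, C9 and N10, and partner B is `[CH:3]#[C:7]C[Si](C)(C)C`, which bears C3 and C7.

What can anyone read off these structures? Partner A is a six-membered ring with four nitrogen atoms. C1 carries a methyl group and C9 carries a hydrogen. In partner B the triple bond joins C3, which carries a hydrogen, to C7, which carries the trimethylsilylmethyl group. Two bonds form, C1-C3 and C9-C7.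

The forecaster pictured partner A as a strongly electron-poor diene and partner B as its dienophile. It reasoned that alkynes were poorer dienophiles than alkenes, and that a substituent one carbon away from the triple bond would give only moderate activation. It judged the barrier accessible for a ring with one methyl group. The forecaster expected C1-C3 to be the shorter forming bond at the saddle point because C3 was the exposed alkyne end with the larger donor-orbital coefficient. It expected C9-C7 to stay longer because C7 carried the silylmethyl group. The forecaster reasoned that a strongly exothermic, concerted step should have an early transition state.

How high is the climb? Before any height can be weighed, its terms must be fixed: the level is ωB97M-V/def2-TZVP//B3LYP-D3(BJ)/def2-SVP in the gas phase, the energies are given in electronic energy and a barrier is counted from the separated molecules, unless something else is named. A first figure comes to a barrier of 11.4 kcal/mol at B3LYP-D3(BJ)/def2-SVP in the gas phase, in electronic energy, above the separated molecules. Beside it stands a barrier of 16.6 kcal/mol at ωB97M-V/def2-TZVP//B3LYP-D3(BJ)/def2-SVP in the gas phase, in electronic energy, above the separated molecules. The blind forecast of 20.0 kcal/mol for the barrier in electronic energy above the separated molecules at ωB97M-V/def2-TZVP//B3LYP-D3(BJ)/def2-SVP in the gas phase lies 3.4 kcal/mol over the calculated value.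

What does the whole step yield? It closes with a reaction energy of -39.5 kcal/mol at ωB97M-V/def2-TZVP//B3LYP-D3(BJ)/def2-SVP in the gas phase, in electronic energy, between the separate, relaxed molecules of the two sides.

Now the saddle point itself, and the two bonds that form there. The optimised structure has a C1-C3 distance of 2.13 Å at the transition state. The forecast of 2.20 Å for C1-C3 is 0.07 Å longer than the calculated value and counts as a hit. The partner bond comes in with a C9-C7 distance of 2.24 Å. The forecast of 2.32 Å for C9-C7 is 0.08 Å longer than the calculated value and counts as a hit. For comparison, the path ends with a C1-C3 distance of 1.49 Å at the product end of the path and a C9-C7 distance of 1.50 Å.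

Lengths alone leave open what happens to the electrons, and a measure has to be named for that: the bond orders are of Wiberg's kind, in the IAO basis and the charges are IAO charges, at B3LYP-D3(BJ)/def2-SVP.

Which pair of frontier orbitals stands closer in energy? The gap from the HOMO of partner B to the LUMO of partner A at B3LYP-D3(BJ)/def2-SVP, 3.8 eV, is smaller than the gap from the HOMO of partner A to the LUMO of partner B at B3LYP-D3(BJ)/def2-SVP, 7.6 eV. Which way has charge gone by the saddle point? Partner B has given up 0.11 e of charge at the transition state, and partner A has taken up 0.11 e of charge at the transition state.

What does the saddle-point geometry cost each partner? The electronic distortion energy of partner A at B3LYP-D3(BJ)/def2-SVP in the gas phase, 19.1 kcal/mol, is larger than that of partner B, 12.5 kcal/mol. Set against that cost stands an electronic interaction energy of -20.3 kcal/mol between the two distorted partners at the transition state at B3LYP-D3(BJ)/def2-SVP in the gas phase.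

How far have the bonds changed? The bond order of C1-C3 at the transition state, 0.34, is larger than that of C9-C7, 0.28. In the ring, the calculation has an N5-N8 bond order of 1.59 at the transition state and an N6-N10 bond order of 1.58. The bond between the alkyne carbons stands at a C3-C7 bond order of 2.44. Along the path the bonds change in one stage, and the two forming bonds carry a synchronicity of 0.91 at the transition state.

One question remains: where on the way from reactants to product does the saddle point stand? C1-C3 has covered 33% of the way to its product bond order at the transition state, and C9-C7 has covered 28% of the way to its product bond order. On average the two forming bonds stand at 31% of their change in bond order. The blind forecast that the transition state would be early holds: the saddle point is early.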